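`CCC/[C:4](C)=[S+:3]/[O-:1].CC(C)[C:7]#[CH:2]`

The ring in which the bonds change has five atoms: C4, S3, O1, C7 and C2. Three of them come from one molecule, `CCC/C(C)=[S+]/[O-]`, and two come from the other, `C#CC(C)C`. The whole reaction, with the reacting atoms labelled, is `CCC/[C:4](C)=[S+:3]/[O-:1].CC(C)[C:7]#[CH:2]>>CCC[C@:4]1(C)[S:3][O:1][C:7](C(C)C)=[CH:2]1`.

In the sulfur-bearing molecule, C4 is doubly bonded to S3, and S3 carries O1. As drawn, S3 has a positive formal charge and O1 a negative one. The three atoms C4, S3 and O1 form the chain that reacts. C4 holds two carbon groups, a methyl and a propyl, and no hydrogen. Across the double bond between C4 and S3, the propyl group is drawn trans to O1, and the methyl group is cis to O1.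

The partner has a carbon-carbon triple bond at the end of its chain. C2 is the terminal carbon and holds one hydrogen. C7 is the inner carbon and holds an isopropyl group, attached through that group's branching carbon.

The partner adds across both ends of the three-atom chain. A new bond C4-C2 forms, and a new bond O1-C7 forms. C4-S3 drops to a single bond, and C2-C7 goes from a triple bond to a double bond.

The product is `CCC[C@@:4]1(C)[CH:2]=[C:7](C(C)C)[O:1][S:3]1`, a neutral ring of five atoms with no formal charges. Going round it, C4 is bonded to S3, S3 to O1, O1 to C7, C7 to C2, and C2 back to C4. The methyl and propyl groups both stay on C4, which now carries four different groups and is drawn as one mirror form. The isopropyl group stays on C7, now the ring carbon bearing O1. The hydrogen stays on C2, the other carbon of the ring double bond.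

A card of this reaction's class is counted over 43 reactions that we have computed ourselves, each with a path that joins its two ends; each is, as drawn, a 1,3-dipolar cycloaddition of a sulfine (a thiocarbonyl oxide) to an alkyne; all of them are computed here along the path that bonds the substituted carbon of the alkyne to the oxygen end of the dipole, and vary in the group trans to the oxygen on the thiocarbonyl S-oxide's methyl-bearing carbon and in the group on the triple bond. Energies are electronic energies at ωB97M-V/def2-TZVP//B3LYP-D3(BJ)/def2-SVP in the gas phase; a barrier counts from the separated molecules. From 18.5 kcal/mol to 23.8 kcal/mol run the middle eight tenths of the card's barriers; the median of all is 21.2 kcal/mol. The card's test on itself: each member is left out in turn and given the median of the others; the mean absolute error is 1.7 kcal/mol, and 60% of the estimates lie within two kcal/mol. Left out in its turn, this reaction is given 21.0 kcal/mol. The calculation gives a barrier of 23.0 kcal/mol. This barrier lies inside the span in which eight of ten of the card's barriers lie. The estimate is 2.0 kcal/mol too low; this miss is about as large as the card's mean error, 1.7 kcal/mol. At the saddle point, for C4-C2 the card's middle eight tenths run from 2.06 Å to 2.26 Å, the card's estimate is 2.11 Å, the calculated length 2.15 Å; for O1-C7 the card's middle eight tenths run from 2.08 Å to 2.44 Å, the card's estimate is 2.28 Å, the calculated length 2.29 Å. As judged by how far its bonds have changed, the saddle point is early.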